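A: How high is the barrier for turning the aryl group on this pyrimidine?

B: Take the drawing first, before any energy: `[c:1]1([c:3](nc(n[c:5]1[CH3:9])N(CCC)CCC)[CH3:8])-[c:4]1[cH:7]cc(c[c:10]1[O:2]C)OC`.

A: I read a pyrimidine ring. Its carbon between the ring nitrogens carries a dipropylamino group, with both propyl chains on the one nitrogen. C1, across the ring from that carbon, holds the benzene ring through C4.

B: That benzene ring also carries a methoxy group on the carbon across from C4, and this group and the propyl chains lie away from the bond that moves.

A: Where do the numbers come from?

B: Structures and energies are those of a neural network potential, OrbMol v2.

A: What sort of motion is this?

B: The motion is the passage of two linked aromatic rings through a common plane.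

A: Which groups stand on either side of that bond?

B: Around C1-C4, C10 bears a methoxy group, C7 bears a hydrogen, C3 bears a methyl group and C5 bears a methyl group.

A: When the rings pass through a common plane, which atoms face each other?

B: In the flat form C3 lines up with C7, and C5 with C10.

A: How far must the rings turn from rest, and does the path really reach that common plane?

B: The twist about C1-C4 runs from about 70° at the start to 6° at the transition state and to about 70° at the end. The torsion C3-C1-C4-C10 is 178° at the transition state.

A: Does the bond between the rings stretch on the way, and does the benzene ring lean aside?

B: C1-C4 comes to 1.50 Å in the transition structure, against 1.48 Å at the start and 1.49 Å at the end. The angle C1-C4-C10 passes from 121° at the start to 127° in the transition state and to 121° at the end.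

A: Which contact is the tightest on each side of the molecule?

B: Where C3 passes C7, the nearest approach is H8···H7 at 2.03 Å. Where C5 passes C10, the nearest approach is H9···O2 at 2.33 Å.

A: What did the calculation learn from?

B: The potential was trained to match ωB97M-V/def2-TZVPD.

A: Now the energies: how do you count them?

B: The zero is the first minimum, in gas-phase electronic energy. The climb to the saddle point takes a 25.1 kcal/mol barrier. A single starting conformer lies behind the barrier.

A: Do the start and the end differ?

B: The end minus the start comes to 0.1 kcal/mol, and the two count as level.

A: And a turn the other way round?

B: A turn in the opposite sense is equivalent in the drawing, as one ring is symmetric about the axis, and was not computed.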